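A: Which groups sit next to the copper in this step?

B: Here is the step: `[Cu:5]<-1(<-[P:3](C(C)C)(C(C)C)C(C)C)(<-[CH2:4]=[CH:2]1CNc1nc(ccn1)-c1c(c(n2CCCn21)=O)-c1ccc(cc1)F)[B:1]1OC(C)(C(C)(C)O1)C>>[Cu:5]([C@H:2](CNc1nccc(n1)-c1c(c(=O)n2n1CCC2)-c1ccc(cc1)F)[CH2:4][B:1]1OC(C)(C(C)(O1)C)C)<-[P:3](C(C)C)(C(C)C)C(C)C`. An arrow marks a ligand atom that lends electrons to the metal, and arrows from neighbouring carbons stand together for one side-on hold. The ligands of Cu5 at the start include triisopropylphosphine. Cu5 also carries a pinacol boryl group through B1 and holds the terminal alkene C2-C4, and C2 bears an aminomethyl arm that ends in a pyrimidine joined to a fused pyrazolone with a fluorophenyl group.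

A: What becomes of those groups?

B: The change drawn is an insertion of an alkene into a copper-boron bond that leaves copper on the inner carbon. As the drawing has it, C4-B1 forms while Cu5-B1 and Cu5-C4 break. In the drawn end, copper sits on C2 and the pinacol boryl group sits on C4, with the phosphine still on Cu5. The drawing fixed the direction of addition, the calculation did not choose it, and the direction with Cu5 on C4 is not told here. No other reactive group of the molecule was examined.

A: How were the structures computed?

B: The neural network potential OrbMol v2 yielded both energies and geometries; OrbMol v2 imitates ωB97M-V/def2-TZVPD, and a small network trained at this level on like steps corrected geometries and energies alike. The complex was taken as a singlet throughout.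

A: What went into the forecast?

B: The forecaster was given the structures, the type of step, the method and a remark on the start, and no number. The forecaster pictured a compact saddle built from Cu5, B1, C4 and C2, with the empty p orbital on boron, softened by the ring oxygens, taking density from the alkene held on copper. It reasoned that boron would go to the unhindered terminal carbon and leave copper on the internal carbon, while the strong donor phosphine stayed on the metal and moved towards a linear arrangement with C2. It judged that a simple alkyl alkene, a weaker acceptor than an aryl alkene and without benzylic help at C2, would give a moderate barrier and not a nearly free step. It expected the remote heteroaryl and fluorophenyl groups to do little beyond perhaps some faint dispersion contacts. It reasoned that the step would run strongly downhill, as a strong carbon-boron bond replaced a carbon-carbon pi bond and a weak copper-boron bond. It also expected an early saddle, with the copper-boron bond only somewhat stretched.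

A: And the energies?

B: Barriers count from the starting form, as gas-phase electronic energy. The step takes a climb of 12.0 kcal/mol to the saddle point. The path started from a single starting conformer. The end lies 22.7 kcal/mol below the start. The profile also gives 34.7 kcal/mol for the reverse step.

A: How did the forecast do on those?

B: For the barrier the guess, 12.0 kcal/mol, equals what was computed. On end minus start the forecaster offered -24.0 kcal/mol, which is 1.3 kcal/mol too low.

A: What happens to the bonds at copper?

B: Cu5-B1 is 2.04 Å in the first minimum and 2.08 Å in the transition state. For Cu5-B1 at the transition state the forecast was 2.17 Å, 0.09 Å too long. Cu5-C4 is 2.02 Å in the first minimum, 2.00 Å in the transition state and 2.93 Å in the second minimum.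

A: And the new bond to boron?

B: C4-B1 is 1.56 Å in the second minimum. The saddle-point length of C4-B1 is left out, as the method fixes it less well.

A: What do the alkene carbons do?

B: At the transition state C2-C4 is 1.48 Å; it is 1.38 Å in the first minimum and 1.54 Å in the second minimum. At the saddle point Cu5-C2 measures 1.99 Å; it is 2.11 Å in the first minimum and 1.96 Å in the second minimum.

A: And the phosphine?

B: Cu5-P3 reads 2.17 Å at the saddle point, against 2.25 Å in the first minimum and 2.22 Å in the second minimum.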